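What barrier does this step have in two kinds of calculation, and where does it stand among the steps of its class?

Start with the groups on the reacting atoms in `C[NH:2][NH:3][CH2:9][CH2:6]C>>C/[N:2]=[NH+:3]\[CH2-:9].C[CH3:6]`. The reactant, `C[CH2:6][CH2:9][NH:3][NH:2]C`, is a hydrazine: N2 carries a methyl group and H2, N3 carries one hydrogen and a propyl chain, and that chain is joined to N3 through C9, with C6 next along it and a methyl group at its end. What changes in this step is this: a carbon-hydrogen bond forms, a carbon-carbon bond breaks, a hydrogen-nitrogen bond breaks and a nitrogen-nitrogen single bond becomes a double bond; the class of this step holds steps that start from one molecule, taken from a public data set and computed anew, that share one pattern of such changes with it. The class takes in which changing bonds share an atom and leaves out all else in a structure; in size the members go up to 10 non-hydrogen atoms.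

One molecule gives two here. C9-C6 breaks, which parts the chain between its two methylene carbons. N2-H2 breaks as well, and H2 ends up on C6 in the new bond C6-H2. At the saddle point the reacting atoms form a ring of five atoms: N2, N3, C9, C6 and H2. C6 now bears the former H2 in place of C9, and with its methyl group it makes up ethane, `CC`. In the other product, `[CH2-:9]/[NH+:3]=[N:2]\C`, N3-N2 rises to a double bond, N3 bears a positive formal charge and C9, now a methylene end, bears a negative one.

Barriers from the minimum at the reactant end of the path, in electronic energy, in the gas phase, on geometries optimised at B3LYP-D3(BJ)/def2-SVP. This step's barrier is 79.0 kcal/mol at M06-2X/def2-TZVP and 79.3 kcal/mol at ωB97M-V/def2-TZVP: it moves by +0.3 kcal/mol. The 57 steps of its class computed alike show 0.0 kcal/mol in the median for that change, eight of ten between -0.5 kcal/mol and +0.4 kcal/mol: this step lies inside that span. The class's median move is small, 0.0 kcal/mol, so it is the allowance that counts; for a next step computed alike expect the barrier at ωB97M-V/def2-TZVP within 0.5 kcal/mol of its barrier at M06-2X/def2-TZVP plus the class's median: eight of ten or more of the counted steps lay inside. If nothing is added, this step's barrier at M06-2X/def2-TZVP is 0.3 kcal/mol off the one at ωB97M-V/def2-TZVP; with the median added the sum reads 79.0 kcal/mol and misses by 0.3 kcal/mol: within the allowance. This step belongs to the 57 steps counted.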